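In `CC(=O)[CH:6]=[N+:8]=[N-:9].C/[CH:7]=[CH:2]/C1OCCO1>>CC(=O)[C@@H:6]1[N:8]=[N:9][C@H:2](C2OCCO2)[C@H:7]1C`, C6 carries an acetyl group and one hydrogen, and it is bonded to N8, which is bonded to the terminal N9. C7 carries a methyl group, and C2, its partner in the double bond, carries a dioxolane ring. The step drawn here, read from left to right, is a 1,3-dipolar cycloaddition of a diazo compound to an alkene. C6-C7 and N9-C2 are the new bonds, so a five-membered ring closes in the product. C7-C2 drops to a single bond and C6-N8 drops to a single bond. On the path at hand the acetyl group is s-trans, and the reacting atoms form a ring of five atoms at the transition state.

The forecaster judged that neither the methyl group nor the acetal would be a strong electron-withdrawing group. Electronic complementarity with the dipole should therefore be weak. The forecaster mistakenly reasoned that the s-trans arrangement would cost the dipole part of its conjugative stabilisation, though an s-trans acetyl group stays conjugated with the diazo unit. An unactivated internal alkene and this supposed loss of conjugation should give a barrier above that of terminal activated alkenes. The forecaster reasoned that turning two pi bonds into two sigma bonds within a five-membered ring would clearly release energy. Loss of the diazo stabilisation and three adjacent substituents on the ring should temper that release.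

What follows is electronic energy at ωB97M-V/def2-TZVP on geometries from B3LYP-D3(BJ)/def2-SVP in the gas phase, with each barrier counted from the separated molecules, wherever nothing else is named. The calculation yields a 17.0 kcal/mol barrier above the separated molecules, in electronic energy at ωB97M-V/def2-TZVP//B3LYP-D3(BJ)/def2-SVP in the gas phase. The blind forecast of 18.5 kcal/mol for the barrier in electronic energy above the separated molecules at ωB97M-V/def2-TZVP//B3LYP-D3(BJ)/def2-SVP in the gas phase lies 1.5 kcal/mol over the calculated value and counts as a hit. The first correction gives an 18.6 kcal/mol barrier above the separated molecules, in electronic energy with zero-point energy at ωB97M-V/def2-TZVP//B3LYP-D3(BJ)/def2-SVP in the gas phase. The next kind of energy brings a 17.9 kcal/mol barrier above the separated molecules, in enthalpy at ωB97M-V/def2-TZVP//B3LYP-D3(BJ)/def2-SVP in the gas phase. The step to free energy gives a 32.2 kcal/mol barrier above the separated molecules, in free energy (harmonic, 1 atm) at ωB97M-V/def2-TZVP//B3LYP-D3(BJ)/def2-SVP in the gas phase. The treatment of low modes after Grimme gives each vibration an entropy between that of a harmonic oscillator and that of a free rotor, closer to the rotor the softer the vibration, while zero-point energy and enthalpy stay harmonic. With that treatment the saddle point stands at a 32.9 kcal/mol barrier above the separated molecules, in free energy (low modes after Grimme, 1 atm) at ωB97M-V/def2-TZVP//B3LYP-D3(BJ)/def2-SVP in the gas phase. The standard state comes next, and the harmonic treatment there gives a 30.3 kcal/mol barrier above the separated molecules, in free energy (harmonic, 1 M) at ωB97M-V/def2-TZVP//B3LYP-D3(BJ)/def2-SVP in the gas phase. The low-mode treatment there gives a 31.0 kcal/mol barrier above the separated molecules, in free energy (low modes after Grimme, 1 M) at ωB97M-V/def2-TZVP//B3LYP-D3(BJ)/def2-SVP in the gas phase.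

The path ends with a -23.1 kcal/mol reaction energy between the minima at the two ends of the path, in electronic energy at B3LYP-D3(BJ)/def2-SVP in the gas phase. The same step shows a -30.8 kcal/mol reaction energy between the minima at the two ends of the path, in electronic energy at ωB97M-V/def2-TZVP//B3LYP-D3(BJ)/def2-SVP in the gas phase. Next comes a -37.0 kcal/mol reaction energy between the separate, relaxed molecules of the two sides, in electronic energy at ωB97M-V/def2-TZVP//B3LYP-D3(BJ)/def2-SVP in the gas phase. The blind forecast of -30.0 kcal/mol for the reaction energy in electronic energy between the separate, relaxed molecules of the two sides at ωB97M-V/def2-TZVP//B3LYP-D3(BJ)/def2-SVP in the gas phase lies 7.0 kcal/mol over the calculated value.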